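Notes to self on this hydrogen loss, starting from the drawing. The reactant `C/[C:9](=[C:5]1\N[CH:8]1C)[NH2:6]` is a three-membered ring made of C5, C8 and a ring nitrogen. C8 carries a methyl group and H8. C5 is joined to C9 by a double bond that points out of the ring. C9 carries a methyl group and the amino nitrogen N6, and N6 carries H6. The products are `[H]/[N:6]=[C:9](\C)[C:5]1=[C:8](C)N1` and `[H][H]`.

Bookkeeping of bonds from the drawn structures. C8-H8 breaks. N6-H6 breaks. H8-H6 forms. C9-N6 rises to a double bond. C5-C9 drops to a single bond. C8-C5 rises to a double bond, now inside the small ring. The reacting atoms H8, C8, C5, C9, N6 and H6 make a ring of six atoms at the transition state.

What would one expect from the structures alone? The forecaster reasoned that the electrons could reorganise around this cyclic array in a single pass, so it expected one stage with no intermediate. The forecaster argued that two bonds to hydrogen would have to be given up while the new bond between the hydrogens would repay only part of the cost at the top. It thought the product ring with its new double bond would be an unfavourable arrangement, so the product side should lie up in energy. The forecaster inferred that this would push the transition state toward the product geometry and would make the climb costlier than an ordinary hydrogen loss. The forecaster pictured the two hydrogens coming close while the nitrogen would still keep H6, so it expected H8-H6 to change before N6-H6.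

Conventions to fix for everything below: energies are given in electronic energy at B3LYP-D3(BJ)/def2-SVP in the gas phase, unless something else is named, and a barrier is counted from the minimum at the reactant end of the path. Also, the bond orders are of Wiberg's kind, in the IAO basis.

Now along the path from the reactant end. The thing to look at near the start of the stretch is where the two hydrogens stand relative to each other and to their old partners: at 3% of the stretch of the path in which the bonds change the electronic energy at B3LYP-D3(BJ)/def2-SVP in the gas phase is 40.0 kcal/mol above the minimum at the reactant end of the path, with H8-H6 at 1.58 Å (bond order 0.04), C8-H8 at 1.28 Å (0.85), N6-H6 at 1.04 Å (0.87).

Next thing to check is the top of the path and the same three bonds there. Where is the top? The calculation says that the transition state comes at 47% of the stretch of the path in which the bonds change. At that place the three bonds stand like this, at 47% of the stretch of the path in which the bonds change the electronic energy at B3LYP-D3(BJ)/def2-SVP in the gas phase is 82.2 kcal/mol above the minimum at the reactant end of the path, with H8-H6 at 0.94 Å (bond order 0.57), C8-H8 at 1.77 Å (0.26), N6-H6 at 1.47 Å (0.35).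

How high is the climb? The path gives a barrier of 82.2 kcal/mol in electronic energy above the minimum at the reactant end of the path at B3LYP-D3(BJ)/def2-SVP in the gas phase. A single point on the same geometry gives a barrier of 88.8 kcal/mol in electronic energy above the minimum at the reactant end of the path at ωB97M-V/def2-TZVP//B3LYP-D3(BJ)/def2-SVP in the gas phase.

Now the forecast against the calculation, item by item. On the height: the blind forecast of 72.0 kcal/mol for the barrier in electronic energy above the minimum at the reactant end of the path at B3LYP-D3(BJ)/def2-SVP in the gas phase came out 10.2 kcal/mol too low. On the number of stages: the blind forecast that the path would run in one stage holds: along the path the bonds change in one stage. On the position of the top: the forecast that the transition state would be late holds: judged by how far the bond changes have come, the transition state is late. On the sequence of the two bonds to H6: the forecast that H8-H6 would change before N6-H6 along the path stays open: the calculation does not settle it.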